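How high is the barrier in this molecule? Begin with the drawing.

`c1(ccc(cc1)C[O:2][C@@H:8]1[CH2:5][CH2:1][C@@H:3]([CH2:4][CH2:6]1)[N:7]=C=S)-c1cc(F)c(OC)cc1`

Keep your eye on the ring C8-C6-C4-C3-C1-C5, the part that moves. An isothiocyanate hangs from C3 through N7, and a benzyl ether hangs from C8 through O2. The arm beyond O2 runs through a methylene to a benzene ring, then on to a second benzene ring carrying fluorine and methoxy side by side. No bond forms or breaks: this is a cyclohexane ring moving out of its chair. O2 on C8 is equatorial and N7 on C3 is axial in the starting chair. A chair with an axial group need not be the lower of the ring's two chairs. A neural network potential named OrbMol v2 supplied both geometries and energies. Before any energy was computed, a forecast was made from the drawing and the motion alone.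

The forecaster read the ring groups as a cis pair that neither chair could seat both equatorial. That start carried a slight built-in penalty, yet the thin, linear isothiocyanate had almost no bulk near the ring, and its contacts with the axial hydrogens stayed mild. The benzyl ether pointed away through oxygen and swung freely, which left the distant biaryl as a spectator. The forecaster therefore took the parent ring as the guide, with its passage through a half-chair-like geometry and several nearly eclipsed bonds. Electronegative atoms on C8 and C3 seemed to ease the torsional cost a little, and losing the axial contact gave some relief, so the barrier was shaded just below the parent value. The twist-boat looked able to hold both groups roughly pseudo-equatorial and win back the penalty while still paying its own torsional and flagpole-type cost, so the end point was placed above the start by slightly less than in the unsubstituted ring.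

Now set that forecast beside the calculation. From the chair the ring passes to a twist-boat. The potential stands in for ωB97M-V in def2-TZVPD. The ring's puckering amplitude moves from 0.56 Å through 0.59 Å at the saddle point to 0.79 Å. Barriers count from the first minimum, in gas-phase electronic energy. The path climbs to a saddle point 11.7 kcal/mol above the start. The barrier belongs to a single initial conformer. The forecast of 10.2 kcal/mol for the barrier turned out 1.5 kcal/mol too low. Turn next to the end point. Counted from the start, the final form is 5.9 kcal/mol higher. That leaves 5.8 kcal/mol for the reverse step. The guess for the end minus the start, 5.2 kcal/mol, turned out 0.7 kcal/mol too low. The step ends short of the other chair, which was not calculated.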